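At the reactant end of the path no bond has started to change, and the molecule is the carbene `CO[C]CCOC`. The reaction as drawn is `COC[CH2:2][C:9][O:8]C>>COC/[CH:2]=[CH:9]/[O:8]C`. The step drawn here, read from left to right, is a 1,2-shift of hydrogen in a singlet carbene. The reactant is an open chain of five carbon atoms and two oxygen atoms, with ten hydrogen atoms and no formal charge. Read from the reacting end, the heavy atoms run from a methyl carbon through O8 to C9, on to C2, then to a methylene carbon, an unlabelled oxygen and a second methyl carbon. C9 is the carbene carbon. It is drawn with two neighbours, O8 and C2, and it carries no hydrogen. O8 belongs to a methoxy group, and this group stands directly on the carbene carbon. C2 is drawn with four neighbours: C9, the methylene carbon, H2 and one unnamed hydrogen. C2 therefore carries two hydrogens, and H2 is the one that moves. The methylene carbon next to C2 bears the second methoxy group, so C2 carries a methoxymethyl group. The step has one bond that forms and one that breaks, and both belong to H2: H2-C9 forms and H2-C2 breaks. The hydrogen travels between two directly bonded carbons, and C2-C9 rises to a double bond. O8-C9 is drawn as a single bond in both structures. The sequence of heavy atoms stays as it was, and H2 is the one atom that changes its neighbour. The product is the alkene `C[O:8]/[CH:9]=[CH:2]/COC`, an isomer of the reactant. In it C9 has three neighbours: O8, C2 and the former H2. C2 also has three: C9, the methylene carbon and the remaining unnamed hydrogen. Each end of the new double bond thus bears one hydrogen and one oxygen-containing group, the methoxy group on C9 and the methoxymethyl group on C2, and the drawing places these two groups trans across the double bond. A bond's progress is the share made of its change in Wiberg bond order from end to end of the path; the energies, electronic, in the gas phase, at B3LYP-D3(BJ)/def2-SVP, count from the minimum at the reactant end of the path. The barrier comes to 20.8 kcal/mol, the reaction energy to -51.1 kcal/mol. The saddle point in numbers: H2-C9 1.31 Å (bond order 0.47) and H2-C2 1.34 Å (bond order 0.44). The 74 steps of its class, computed alike, have a median of 48% for how far the two forming and breaking bonds have come at the saddle point, and eight of ten lie between 38% and 52%; here it is 50% on the mean: this step lies inside that span. Up to a reaction energy of -53.6 kcal/mol, their median, these steps make up the more downhill half, with saddle points at a median of 44%; the other half at 51%: in this class the bonds have come less far at the saddle points of the more downhill steps; this step is of the less downhill half. Three classes, computed alike and ordered by their median reaction energies, each with that median and, behind it, the median of how far the bonds have come at its saddle points: this step's own class, 74 steps: -53.6 kcal/mol, 48%; 32 steps of the kind a 1,3-shift of boron from carbon to oxygen in an alpha-boryl ketone: -14.0 kcal/mol, 52%; 61 steps of the kind a Chugaev elimination: +3.3 kcal/mol, 45%. On a next step of this step's class allow for 10 points to either side of the class's median: eight of ten or more of its steps lie within that; less far the more downhill that next step is.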